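Which bonds change in the step `N1=[C:7]([CH3:3])[CH2:4]1.N#C[CH:2]=[O:9]>>N#C[CH:2]([OH:9])[CH2:4]N=[C:7]=[CH2:3]`, and how high is its barrier? The bonds change in a ring of six reacting atoms at the saddle point: C2, O9, H3, C3, C7 and C4. In this step a carbon-carbon bond forms, a hydrogen-oxygen bond forms, a carbon-carbon bond breaks, a carbon-hydrogen bond breaks, a carbon-carbon single bond becomes a double bond and a carbon-oxygen double bond becomes a single bond; the steps of its class, steps that start from two molecules, taken from a public data set and computed anew, all share this pattern of bonds between the same elements. Membership goes by the changing bonds and by which of them share an atom, not by what else the molecules bear; the largest member has 10 non-hydrogen atoms. One reactant is a three-membered ring of nitrogen, C4 and C7, with a double bond between the nitrogen and C7. C4 is the ring methylene, and C7 bears the methyl group C3, one of whose three hydrogens is H3. The other reactant is formyl cyanide: C2 bears one hydrogen and the cyano group and is double-bonded to O9. C4-C7 breaks, and the three-membered ring opens there. C4-C2 forms, joining the ring methylene to the carbonyl carbon. C3-H3 breaks and O9-H3 forms, placing H3 on the carbonyl oxygen. C2-O9 drops to a single bond and C3-C7 rises to a double bond. New in the product is a ketenimine end: C3, now bearing two hydrogens, is double-bonded to C7, and C7 is double-bonded to the nitrogen, whose single bond to C4 is the link to C2. C2 now bears a hydroxyl group, the cyano group, one hydrogen and C4. Both barriers count from the separated molecules, at B3LYP-D3(BJ)/def2-SVP in the gas phase, with geometries and harmonic frequencies of that level; in this class two molecules meet at the saddle point. At absolute zero the vibrations still hold energy, the zero-point energy; its change up to the saddle point corrects the electronic barrier. This step's barrier is 40.5 kcal/mol in electronic energy and 39.4 kcal/mol with zero-point energy: a correction of -1.1 kcal/mol. -2.1 kcal/mol is the median correction over 48 of the class's steps, and -3.6 kcal/mol to -0.9 kcal/mol holds four in five of them; the step told here lies inside that range. To estimate a further step of this class, take 2.1 kcal/mol off its electronic barrier and expect to be within 1.5 kcal/mol, as for at least four in five counted steps. Here: 38.4 kcal/mol with the median correction, 39.4 kcal/mol by the calculation: 1.0 kcal/mol apart, inside the margin.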